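`c1c(ccc(c1)F)-n1c2ccccc2nc1S[C@H:4](C)[C:3]([NH:7][c:5]1[n:1]cc(cc1Cl)Cl)=[O:2]`

Beside the amide carbon C3 stand the carbonyl oxygen O2 and C4, a methine carbon that carries a methyl group and a sulfur atom, and that sulfur leads on to a benzimidazole with a fluorophenyl group on its ring nitrogen. On the other side of the amide, N7 carries H7 and C5, a carbon of a pyridine ring. C5 has the ring nitrogen N1 on its flank, a chlorine-bearing carbon on its other flank, and another chlorine further round the ring. Here is the molecule: `c1c(ccc(c1)F)-n1c2ccccc2nc1S[C@H:4](C)[C:3]([NH:7][c:5]1[n:1]cc(cc1Cl)Cl)=[O:2]`. What happens here is a rotation about the bond from carbon to nitrogen of an N-aryl amide. The moving part is C3-N7, with the carbonyl end and the nitrogen end turning against each other. Behind both geometries and energies stands the neural network potential OrbMol v2. Which group on N7 faces O2 at each end of the turn? In the form it leaves C5 stands on the side of O2, and in the form it reaches H7 does. What route do those groups take over the top? At the saddle point both groups on N7 lean toward O2, one on each face of the carbonyl plane. At the transition state the dihedral angle O2-C3-N7-H7 comes to 79°; it is about 165° in the form it leaves and about 25° in the form it reaches. The torsion O2-C3-N7-C5 passes from about 0° in the form it leaves to -66° at the saddle and to about -125° in the form it reaches. Does the turning bond stretch on the way? C3-N7 is 1.39 Å in the form it leaves, 1.45 Å at the saddle and 1.41 Å in the form it reaches. The potential approximates ωB97M-V in def2-TZVPD. Do the neighbouring bonds on C3 follow it? C3-O2 goes from 1.21 Å in the form it leaves to 1.20 Å at the transition state and to 1.21 Å in the form it reaches. In the form it leaves C3-C4 is 1.52 Å, at the transition state 1.51 Å, in the form it reaches 1.52 Å. Does N7 fold as it turns? The angle sum at N7 reads about 350° at the transition state, against 358° in the form it leaves and 352° in the form it reaches. And how does the pyridine ring sit on N7? At the transition state the tilt about N7-C5, counted from flat, comes to about 25°; it is about 25° in the form it leaves and about 10° in the form it reaches. What does the whole turn cost? Gas-phase electronic energy is meant, measured from the starting form. Getting over the top takes a barrier of 9.7 kcal/mol. One initial conformer lies behind the barrier. The second minimum sits 7.6 kcal/mol above the first, and leaving it again takes a barrier of 2.1 kcal/mol for the way back. Just one of the two ways over the top was followed.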